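In the reaction `C[C@@H:1](c1ncco1)[C:3](=O)[CH:5]=[N+:4]=[N-:6]>>C[C@@H:1](c1ncco1)[CH:5]=[C:3]=O.[N:4]#[N:6]`, the reactant carries a hydrogen, a methyl group and an oxazole ring on C1, a saturated carbon. The ring is attached through its carbon between the ring nitrogen and the ring oxygen. The fourth bond of C1 runs to C3, the carbonyl carbon. On its other side C3 is joined to C5, a carbon that bears one hydrogen and the diazo group. Within that group, N4 is bound to C5 and carries a formal positive charge, while N6 stands at the end of the chain and carries a formal negative charge. The change takes place within this single molecule: in the same step C5-N4 breaks, C1-C3 breaks and C1-C5 forms. C3-C5 rises to a double bond, and C3 is now doubly bound to both C5 and the oxygen, which makes the new organic product a ketene. N4-N6 rises from a double to a triple bond, and N4 and N6 leave as a molecule of dinitrogen, the second product. For this reaction's class there is a card (the numbers of one class's reactions, counted together), made from 47 reactions that we computed ourselves; as drawn, each is a Wolff rearrangement; all of them start from a diazoketone whose carbonyl carbon is bound to a CH2 group or a saturated CH group. Electronic energies throughout, at ωB97M-V/def2-TZVP//B3LYP-D3(BJ)/def2-SVP in the gas phase; barriers are measured from the minimum at the reactant end of the path. Eight of ten barriers of the card lie between 32.7 kcal/mol and 37.0 kcal/mol; the median is 33.9 kcal/mol. Estimating each member by the median of all the others gives a mean absolute error of 1.4 kcal/mol, and 81% of the members come out within two kcal/mol. The estimate for this reaction is 33.9 kcal/mol: the median of the members beside it. Computed for this reaction itself, the barrier is 35.3 kcal/mol. Held against the range that eight in ten of the card's barriers fill, this barrier lies inside it. Estimate and calculation lie 1.4 kcal/mol apart, the estimate too low; on the mean the card errs by 1.4 kcal/mol, so this miss is about as large. At the saddle point, for C1-C5 the card's middle eight tenths run from 2.21 Å to 2.28 Å, the card's estimate is 2.24 Å, the calculated length 2.24 Å; for C1-C3 the card's middle eight tenths run from 1.59 Å to 1.66 Å, the card's estimate is 1.61 Å, the calculated length 1.65 Å; for C5-N4 the card's middle eight tenths run from 2.09 Å to 2.22 Å, the card's estimate is 2.16 Å, the calculated length 2.10 Å.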